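Every atom keeps its bonded partners on both sides of the step, and the start and end drawings are identical. The step, each time, is a rotation around the carbon-nitrogen bond in an N-aryl amide. The cases here are `c1nc2ccccn2c(c1[C:5]([NH:1][c:3]1c(cccn1)OCc1ccccc1)=[O:2])=[O:4]`, molecule A, and `c1(ccccc1)C[CH2:11][C:13]([NH:10][c:7]1[n:12](CCC)c2c(cccc2)n1)=[O:9]`, molecule B. A neural network potential named OrbMol v2 provided the energies and coordinates. First, the likeness at the moving part: each amide nitrogen, N1 or N10, carries one hydrogen, a carbonyl carbon and an aromatic ring carbon, and that ring carbon, C3 or C7, sits beside a ring nitrogen. Now the differences. In molecule A, C3 belongs to a pyridine ring, and its other neighbour on the ring bears a benzyloxy group. C5 is attached to a fused ring system, and the ring carbon next door carries O4 as a second carbonyl oxygen. That places a carbonyl oxygen beyond O2 on the acyl side, and H1 is the atom to watch against it. In molecule B, C7 belongs to a benzimidazole with a propyl group on N12. C13 carries an open chain instead: C11, then another methylene, then a phenyl ring. O9 is the only oxygen in this molecule, and the chain has no ring attached directly to the carbonyl carbon. My reading order for each: energy, then which group faces the carbonyl oxygen, then the axis, then anything else that moves.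

Gas-phase electronic energy is meant, counted from the first minimum. The first step costs a barrier of 11.8 kcal/mol for molecule A. A single starting conformer stands behind each barrier. Counted from the start, the final form of molecule A is 2.6 kcal/mol higher. At the outset C3 of molecule A stands on the side of O2, and at the finish H1 does. C5-N1 of molecule A reads 1.44 Å at the top, against 1.37 Å at the outset and 1.38 Å at the finish. H1···O4 of molecule A moves from 1.9 Å through 2.4 Å at the top to 3.8 Å.

On to the benzimidazole amide, where the energy profile has a saddle point 17.2 kcal/mol above the start for molecule B and gives 14.2 kcal/mol for the reverse step of molecule B. Counted from the start, the final form of molecule B is 3.0 kcal/mol higher. C7 and H10 of molecule B trade places: C7 is on the side of O9 at the outset, H10 at the finish. At the top C7 and H10 of molecule B straddle the carbonyl plane and lean toward O9. The torsion O9-C13-N10-H10 of molecule B moves from about -165° through 77° at the top to about 0°. The torsion angle O9-C13-N10-C7 of molecule B reads -56° at the top, against about -10° at the outset and about -170° at the finish. C13-N10 of molecule B goes from 1.38 Å at the outset to 1.46 Å at the top and to 1.39 Å at the finish. C13-C11 of molecule B moves from 1.52 Å through 1.50 Å at the top to 1.51 Å. The total of the bond angles around N10 of molecule B moves from 355° through about 340° at the top to 359°. The group joined through C7-N10 of molecule B turns as well. At the outset the tilt about C7-N10, counted from flat, of molecule B is about 60°, at the top about 35°, at the finish about 15°.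

Two caveats before I put the pair together. Each molecule has a single computed transition state here, and others may exist. The second caveat concerns the method behind both profiles. OrbMol v2 imitates ωB97M-V with def2-TZVPD. Which of the two barriers is the taller one? Molecule B has the higher barrier, 5.4 kcal/mol above that of molecule A. Look back at the drawings: pyridine against benzimidazole on one side of the nitrogen, fused ring system against open chain on the other. These are different molecules, so a gap in barrier need not come from the axis alone.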